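What could the forecaster see? It saw the structures, their labels, the bonds that change, the level and the medium. It saw no energy, no length and no charge of the calculation. I start where it started, with the drawing.

The reaction as drawn is `CC(C)/[CH:8]=[S+:2]/[O-:9].C1CC([CH:5]=[CH2:7])C1>>CC(C)[C@@H:8]1[S:2][O:9][CH2:7][C@@H:5]1C1CCC1`.

As drawn, from left to right, this step is a 1,3-dipolar cycloaddition of a sulfine (a thiocarbonyl oxide) to an alkene.

Partner A is `CC(C)/[CH:8]=[S+:2]/[O-:9]`, which bears S2, C8 and O9, and partner B is `[CH2:7]=[CH:5]C1CCC1`, which bears C5 and C7.

I read the drawing atom by atom. In partner A, S2 stands between C8 and O9. C8 carries one hydrogen and an isopropyl group. S2 bears a formal plus charge and O9 a formal minus charge. In partner B, C5 and C7 are joined by the double bond. C5 carries the cyclobutyl ring, and C7 is the terminal methylene. Two bonds form: C8-C5 and O9-C7. They close a five-membered ring of C8, S2, O9, C7 and C5. The four-membered ring and the isopropyl group stay untouched.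

Now the forecaster's reasoning, from those structures alone. The forecaster judged that the alkene of partner B was neither strongly activated nor deactivated. It thought the cyclobutyl group was a simple alkyl substituent. From that it would settle on a single figure for the barrier above the complex. The forecaster reasoned that C8 was the more nucleophilic end of partner A. It reasoned that C5 was the more electrophilic alkene carbon. C8-C5 should then be the shorter forming bond. The forecaster expected weaker overlap of oxygen with the terminal methylene. That should leave O9-C7 long. The forecaster expected both forming bonds to stand well beyond their final lengths. It concluded that the transition state should be early.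

I turn to the calculation. The path runs in one stage. At the transition state the reacting atoms form a ring of five atoms, and the transition state is endo.

I take the carbon-carbon contact now. The optimised structure has a C8-C5 distance of 2.23 Å at the transition state. The forecast of 2.25 Å for C8-C5 came out 0.02 Å too long, which counts as a hit. The closed ring carries a C8-C5 distance of 1.56 Å at the product end of the path.

I move to the carbon-oxygen contact. In the calculation the saddle point has an O9-C7 distance of 2.13 Å at the transition state. The forecast of 2.50 Å for O9-C7 came out 0.37 Å too long. The guess that C8-C5 would be the shorter forming bond does not hold: O9-C7 is the shorter at the transition state. At the other end stands an O9-C7 distance of 1.42 Å at the product end of the path.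

Bond orders come next. Charges are IAO charges and bond orders are Wiberg bond orders in the IAO basis, at B3LYP-D3(BJ)/def2-SVP. The bond order of C8-C5 at the transition state, 0.38, and that of O9-C7, 0.35, are about the same. Inside the old framework I find a bond order of 1.30 for C8-S2 at the transition state, a bond order of 1.51 for C5-C7 and a bond order of 1.13 for S2-O9. Now I put progress on a scale. C8-C5 has made 39% of its change in bond order, and O9-C7 has made 35% of its change in bond order. The two forming bonds have made 37% of their change in bond order on average. Along the path C8-C5 and O9-C7 change together.

Where on the path does the saddle point stand? The blind forecast that the transition state would be early holds: this is an early transition state.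

Does charge move between the partners? Partner A has taken up 0.09 e of charge at the transition state. Partner B has given up 0.09 e of charge at the transition state. At the carbon-carbon contact I note a charge of -0.36 e on C8 at the reactant end of the path, then a charge of -0.27 e on C8 at the transition state. Across the gap I note a charge of -0.12 e on C5 at the reactant end of the path, then a charge of -0.17 e on C5 at the transition state. At the carbon-oxygen contact I note a charge of -0.79 e on O9 at the reactant end of the path, then a charge of -0.70 e on O9 at the transition state. Across that gap I note a charge of -0.31 e on C7 at the reactant end of the path, then a charge of -0.19 e on C7 at the transition state.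

Now the cost. Unless something else is named, an energy here is an electronic energy with zero-point energy at B3LYP-D3(BJ)/def2-TZVP on geometries from B3LYP-D3(BJ)/def2-SVP in the gas phase, and a barrier is counted from the complex of the two partners. What does deformation cost? The electronic distortion energy of partner A at B3LYP-D3(BJ)/def2-SVP in the gas phase, 13.9 kcal/mol, is larger than that of partner B, 9.7 kcal/mol. Set against that I have an electronic interaction energy of -12.9 kcal/mol between the two distorted partners at the transition state at B3LYP-D3(BJ)/def2-SVP in the gas phase. For the step as a whole I have a reaction energy of -12.7 kcal/mol in electronic energy with zero-point energy between the minima at the two ends of the path at B3LYP-D3(BJ)/def2-TZVP//B3LYP-D3(BJ)/def2-SVP in the gas phase.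

Last comes the barrier itself. On the geometries optimised at B3LYP-D3(BJ)/def2-SVP, the saddle point's and those of the minima on both sides, the barrier in electronic energy with zero-point energy above the complex of the two partners in the gas phase comes to 19.2 kcal/mol at B3LYP-D3(BJ)/def2-SVP, 19.2 kcal/mol at B3LYP-D3(BJ)/6-31G(d), 20.5 kcal/mol at M06-2X/6-31G(d), 26.7 kcal/mol at ωB97M-V/def2-TZVP and 24.5 kcal/mol at B3LYP-D3(BJ)/def2-TZVP. The blind forecast of 13.5 kcal/mol for the barrier in electronic energy with zero-point energy above the complex of the two partners at B3LYP-D3(BJ)/def2-TZVP//B3LYP-D3(BJ)/def2-SVP in the gas phase came out 11.0 kcal/mol too low.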